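`[CH2:9]=[CH:5][CH:4]=[CH2:7].Fc1cc(F)cc(C[CH:1]=[O:2])c1`

One spot changes in this series: C9, an end carbon of the diene. It carries hydrogen, fluoro, methyl, chloro, trifluoromethyl, bromo or nitro, while the aldehyde partner `O=CCc1cc(F)cc(F)c1` stays the same throughout. The hydrogen member, with the plain diene `C=CC=C`, is drawn as `[CH2:9]=[CH:5][CH:4]=[CH2:7].Fc1cc(F)cc(C[CH:1]=[O:2])c1>>Fc1cc(F)cc(C[C@H:1]2[CH2:9][CH:5]=[CH:4][CH2:7][O:2]2)c1`. The nitro member starts from the diene `C=C/C=C/[N+](=O)[O-]`, and the others follow the same plan.

Two bonds form in every member: C9-C1, from the diene end to the aldehyde carbon, and C7-O2, from the other diene end to the aldehyde oxygen. C1-O2 drops to a single bond, C9-C5 and C4-C7 drop to single bonds, and C5-C4 rises to a double bond. The reacting atoms form a ring of six atoms at the transition state of each member.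

The varied group therefore sits directly on a reacting atom, the carbon that takes up the new bond to C1. C7 carries only hydrogens in all seven. As drawn, the groups sort easily: fluoro, chloro and bromo attach through a halogen atom, methyl and trifluoromethyl through carbon, and nitro through a nitrogen with a formal positive charge. How high is the barrier with each group on C9, and what moves from member to member along with it?

Now the climb. What follows is electronic energy at ωB97M-V/def2-TZVP on geometries from B3LYP-D3(BJ)/def2-SVP in the gas phase, with each barrier counted from the separated molecules, wherever nothing else is named. Start with the plain diene and the fluoro diene: in the calculation, the barrier in electronic energy above the separated molecules at ωB97M-V/def2-TZVP//B3LYP-D3(BJ)/def2-SVP in the gas phase for the hydrogen member, 23.6 kcal/mol, and that for the fluoro member, 23.8 kcal/mol, are about the same. The methyl and chloro dienes make the next pair: the barrier in electronic energy above the separated molecules at ωB97M-V/def2-TZVP//B3LYP-D3(BJ)/def2-SVP in the gas phase for the methyl member, 23.7 kcal/mol, and that for the chloro member, 22.9 kcal/mol, are about the same. Then come the trifluoromethyl and bromo dienes: the barrier in electronic energy above the separated molecules at ωB97M-V/def2-TZVP//B3LYP-D3(BJ)/def2-SVP in the gas phase for the trifluoromethyl member, 22.2 kcal/mol, and that for the bromo member, 22.5 kcal/mol, are about the same. That leaves the nitro member: the lowest barrier in electronic energy above the separated molecules at ωB97M-V/def2-TZVP//B3LYP-D3(BJ)/def2-SVP in the gas phase in the series is 20.3 kcal/mol, for the nitro member. Across all seven, the calculation shows a range of 3.5 kcal/mol between the lowest and the highest value of the barrier in electronic energy above the separated molecules at ωB97M-V/def2-TZVP//B3LYP-D3(BJ)/def2-SVP in the gas phase in the series.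

The reaction energy is the quantity to place beside those barriers. In rising order of the reaction energy in electronic energy between the separate, relaxed molecules of the two sides at ωB97M-V/def2-TZVP//B3LYP-D3(BJ)/def2-SVP in the gas phase: the bromo member, -31.0 kcal/mol; the chloro member, -29.8 kcal/mol, and the hydrogen member, -29.3 kcal/mol, about the same; the nitro member, -28.0 kcal/mol, and the fluoro member, -27.5 kcal/mol, and the methyl member, -27.5 kcal/mol, and the trifluoromethyl member, -27.4 kcal/mol, about the same. Does the reaction energy go along with the barrier here?

Among the seven members, in four of the seven pairs that differ in both, the lower barrier in electronic energy above the separated molecules at ωB97M-V/def2-TZVP//B3LYP-D3(BJ)/def2-SVP in the gas phase goes with the higher reaction energy between the separate, relaxed molecules of the two sides, in the other three with the lower: the two do not go one way together; in five further pairs the barrier differs though the reaction energy does not.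

Next come the starting dienes themselves. For the rest of this reading, the bond orders are of Wiberg's kind, in the IAO basis and the charges are IAO charges, at B3LYP-D3(BJ)/def2-SVP. What charge does C9 carry at the start of the path? The hydrogen member has a charge of -0.30 e on C9 at the reactant end of the path for the hydrogen member. The three halogen groups give a charge of 0.16 e on C9 at the reactant end of the path for the fluoro member, a charge of -0.14 e on C9 at the reactant end of the path for the chloro member and a charge of -0.20 e on C9 at the reactant end of the path for the bromo member. The two groups attached through carbon give a charge of -0.12 e on C9 at the reactant end of the path for the methyl member and a charge of -0.21 e on C9 at the reactant end of the path for the trifluoromethyl member. The nitro group gives a charge of -0.10 e on C9 at the reactant end of the path for the nitro member. Across the series the barrier in electronic energy above the separated molecules at ωB97M-V/def2-TZVP//B3LYP-D3(BJ)/def2-SVP in the gas phase shows no usable straight-line relation with the charge on C9 at the reactant end of the path.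

How evenly do the two new bonds come along at the transition state? The transition state is central in all seven members. Take the hydrogen member: C9-C1 stands at 49% of its change in bond order at the transition state of the hydrogen member, and C7-O2 stands at 35% of its change in bond order. Now the nitro member: C9-C1 stands at 43% of its change in bond order at the transition state of the nitro member, and C7-O2 stands at 42% of its change in bond order. As a single figure for evenness, the hydrogen member comes with a synchronicity of 0.84 at the transition state of the hydrogen member. The halogen groups come with a synchronicity of 0.86 at the transition state of the fluoro member, a synchronicity of 0.91 at the transition state of the chloro member and a synchronicity of 0.91 at the transition state of the bromo member. The groups attached through carbon come with a synchronicity of 0.88 at the transition state of the methyl member and a synchronicity of 0.91 at the transition state of the trifluoromethyl member. The nitro group comes with a synchronicity of 0.98 at the transition state of the nitro member.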